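The bonds at stake in `CC(=O)N(C)c1cc[c:5]([N:1]=[N+:6]=[N-:4])[n:2]c1>>CC(=O)N(C)c1cc[c:5]2[n:1][n:6][n:4][n:2]2c1` are N2-N4, C5-N1 and N6-N4. N2-N4 has to be made: N2 is the ring nitrogen next to C5, and N4 is the terminal nitrogen of the azide group on C5. Nothing has to be broken outright. C5-N1 gains double-bond character, and N6-N4 stays in place and goes down in bond order. Once N2-N4 closes, the atoms C5, N1, N6, N4 and N2 make a five-membered ring, fused to the six-membered ring that carries the amide group. No bond of the amide group changes.

As drawn, from left to right, this step is an azide-tetrazole ring closure.

The saddle point and the minima on both sides were optimised at B3LYP-D3(BJ)/def2-SVP in gas phase. Every other level used here is a single point on those geometries. How high is the saddle point at the geometry's own level? What barrier does each of the other levels give? And how far does each of them stand from the geometry's own number?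

The first question needs an energy. What follows is electronic energy at B3LYP-D3(BJ)/def2-SVP in the gas phase wherever nothing else is named, with each barrier counted from the reactant at its lowest located minimum. For this ring closure, the climb from the azide form to the saddle point comes out as a barrier of 22.3 kcal/mol in electronic energy above the reactant at its lowest located minimum at B3LYP-D3(BJ)/def2-SVP in the gas phase.

Now the other levels, one at a time. First comes a level with the functional of the geometry's own level and another basis set. What does it give for the same saddle point? The single point arrives at a barrier of 19.5 kcal/mol in electronic energy above the reactant at its lowest located minimum at B3LYP-D3(BJ)/6-31G(d)//B3LYP-D3(BJ)/def2-SVP in the gas phase.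

Next comes a level with the basis set of the geometry's own level and another functional. What barrier comes from it? Here the calculation yields a barrier of 24.1 kcal/mol in electronic energy above the reactant at its lowest located minimum at ωB97X-D/def2-SVP//B3LYP-D3(BJ)/def2-SVP in the gas phase.

The remaining level differs from the geometry's own level in both parts of its name. Which barrier does it give? The last single point comes to a barrier of 21.9 kcal/mol in electronic energy above the reactant at its lowest located minimum at ωB97M-V/def2-TZVP//B3LYP-D3(BJ)/def2-SVP in the gas phase.

What about the two ends of the step, the azide form and the fused ring? For the whole step the calculation finds a reaction energy in electronic energy between the separate, relaxed molecules of the two sides at B3LYP-D3(BJ)/def2-SVP in the gas phase that comes to 2.6 kcal/mol. Then comes a reaction energy in electronic energy between the separate, relaxed molecules of the two sides at B3LYP-D3(BJ)/6-31G(d)//B3LYP-D3(BJ)/def2-SVP in the gas phase that comes to -0.8 kcal/mol. Next stands a reaction energy in electronic energy between the separate, relaxed molecules of the two sides at ωB97X-D/def2-SVP//B3LYP-D3(BJ)/def2-SVP in the gas phase that comes to -1.4 kcal/mol. The final entry is a reaction energy in electronic energy between the separate, relaxed molecules of the two sides at ωB97M-V/def2-TZVP//B3LYP-D3(BJ)/def2-SVP in the gas phase that comes to -3.2 kcal/mol.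

That leaves the last question, the distance of each barrier from the geometry's own number, taken in the same order. For the first single point, going from B3LYP-D3(BJ)/def2-SVP to B3LYP-D3(BJ)/6-31G(d)//B3LYP-D3(BJ)/def2-SVP, in electronic energy in the gas phase, lowers the barrier, counted from the reactant at its lowest located minimum, by 2.8 kcal/mol. For the second, going from B3LYP-D3(BJ)/def2-SVP to ωB97X-D/def2-SVP//B3LYP-D3(BJ)/def2-SVP, in electronic energy in the gas phase, raises the barrier, counted from the reactant at its lowest located minimum, by 1.9 kcal/mol. And for the third, going from B3LYP-D3(BJ)/def2-SVP to ωB97M-V/def2-TZVP//B3LYP-D3(BJ)/def2-SVP, in electronic energy in the gas phase, moves the barrier, counted from the reactant at its lowest located minimum, by 0.3 kcal/mol, which counts as about the same.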